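`O=[N+]([O-])c1cccc(/[CH:1]=[CH:8]\[CH2:3][O:9][C:2]#[N:6])c1>>O=[N+]([O-])c1cccc([C@@H:1]([N:6]=[C:2]=[O:9])[CH:8]=[CH2:3])c1`

`C1CCC(/[CH:1]=[CH:8]\[CH2:3][O:9][C:2]#[N:6])C1>>C1CCC([C@@H:1]([N:6]=[C:2]=[O:9])[CH:8]=[CH2:3])C1`

Read from left to right, both reactions drawn here are of one class: each is a [3,3]-sigmatropic rearrangement of an allylic cyanate or thiocyanate to an isocyanate or isothiocyanate.

What stays the same in both reactions is the working part of the molecule. In the 3-nitrophenyl member and the cyclopentyl member alike, an allyl chain runs C1, C8, C3, with a double bond between C1 and C8. C3 is a methylene carbon carrying the cyanate group: O9 sits on C3, then comes C2, then N6 at the end, with a triple bond between C2 and N6. In both reactions N6-C1 forms and O9-C3 breaks in the same step, and the reacting atoms form a ring of six atoms at the transition state. Along the chain, C3-C8 rises to a double bond and C8-C1 drops to a single bond. In the cyanate group, C2-O9 rises to a double bond and N6-C2 drops to a double bond.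

The one change sits on C1, the atom that takes the new bond to nitrogen. The 3-nitrophenyl member has a benzene ring there, joined to C1 through a ring carbon, with a nitro group at the meta position of that ring. The cyclopentyl member has a saturated ring of five carbons there, joined through one ring carbon.

Each product is an allylic isocyanate. C1 now holds N6, which runs on through C2 to O9 as the isocyanate group, and C8 and C3 form a terminal vinyl group on C1.

Each structure is optimised at B3LYP-D3(BJ)/def2-SVP, and the harmonic frequencies are computed on it at the same level; which barrier is the lower is said only for gaps over 1.0 kcal/mol; the barriers are given at B3LYP-D3(BJ)/def2-SVP, in the gas phase, all of them; for either member a barrier is the height above the reactant at its lowest located minimum; 298.15 K and 1 atm, ideal gas, are the conditions of the free energies.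

The barriers in electronic energy are 14.7 kcal/mol for the 3-nitrophenyl member and 15.0 kcal/mol for the cyclopentyl member; with 0.3 kcal/mol between the two, the barriers are too close to call.

For the 3-nitrophenyl member the barrier in free energy is 14.2 kcal/mol, for the cyclopentyl member it is 15.3 kcal/mol; the 3-nitrophenyl member's is the lower by 1.1 kcal/mol.

The barriers move by -0.5 kcal/mol for the 3-nitrophenyl member and by +0.3 kcal/mol for the cyclopentyl member between electronic energy and free energy; the gap, the cyclopentyl member's barrier less the 3-nitrophenyl member's, goes from +0.3 kcal/mol to +1.1 kcal/mol: a move of 0.8 kcal/mol.

Among 206 counted pairs that 148 reactions of the class form, a barrier's move has a median size of 0.6 kcal/mol, a gap's move one of 0.4 kcal/mol, and eight of ten gaps move by no more than 1.1 kcal/mol; the order that is called in electronic energy, in 141 pairs, stands in free energy in 125, is turned round in none and is too close to call in 16; this pair is among those counted.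

When a further pair of the class is taken up, what the gap is in electronic energy serves as the estimate in free energy, and eight of ten stay within 1.1 kcal/mol of that; a barrier by itself moves by 0.6 kcal/mol in the median, more than a gap (0.4 kcal/mol) but less than twice as far; how true the harmonic treatment is lies outside these numbers.

For this pair the gap's move is 0.8 kcal/mol: within the 1.1 kcal/mol that covers eight cases of ten; the order of the two is too close to call in electronic energy and called in free energy, with the 3-nitrophenyl member the lower.

How often such an estimate holds was counted on some computed cases of the class; for further cases it may hold less often.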